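Read from `[CH2:7]=[NH+:6][CH2-:8].CC(=O)N(C)C[C:9]#[CH:1]>>CC(=O)N(C)C[C:9]1=[CH:1][CH2:7][NH:6][CH2:8]1`, the bonds to make are C7-C1 and C8-C9, and the multiple bonds that have to give way are C7-N6 and C1-C9. The step drawn here, read from left to right, is a 1,3-dipolar cycloaddition of an azomethine ylide to an alkyne. Two molecules stand on the left. The ylide is a chain of three heavy atoms: C7 is a methylene end, double-bonded to N6, which bears one hydrogen and the positive charge, and C8 is the other methylene end, which bears the negative charge. The alkyne is terminal. C1 carries a hydrogen, and C9 carries a methylene group that leads to the nitrogen of an acetamide, a nitrogen that also bears a methyl group. One neutral molecule stands on the right, a ring of five atoms with N6 as its one nitrogen. The new bond C7-C1 ties the methylene end C7 to the hydrogen-bearing alkyne carbon, and the new bond C8-C9 ties C8 to the alkyne carbon with the side chain. C7-N6 drops to a single bond, and N6 ends up as an uncharged ring amine. C1-C9 drops to a double bond, which lies inside the ring. The negative charge on C8 is gone as well, and C8 is now a ring methylene. Geometries, harmonic frequencies and energies are all computed at B3LYP-D3(BJ)/def2-SVP in the gas phase; throughout this class two molecules become one; a reaction energy here is the product side's energy less the reactant side's, taken between the separate, relaxed molecules of the two sides; free energies are for ideal gases at 298.15 K, each species at 1 atm. This step's reaction energy is -85.8 kcal/mol in electronic energy and -67.9 kcal/mol in free energy: a correction of +17.9 kcal/mol. The entropy term alone comes to +13.6 kcal/mol: the product is one molecule where two moved and turned freely, and that motion is now vibration; zero-point energy and thermal enthalpy make up the other +4.3 kcal/mol of the correction. Leaving the class aside and counting all 22,021 computed steps in which two molecules become one, none larger than 28 non-hydrogen atoms, the correction has a median of +18.1 kcal/mol, and four in five lie between +16.1 kcal/mol and +19.7 kcal/mol; where no class is known, add 18.1 kcal/mol to the electronic reaction energy and keep a margin of 2.0 kcal/mol. That count is mostly of cycloadditions, though, and a whole class of any kind can lie outside its margin, often at about 15 kcal/mol. The 482 steps counted for this class have their median correction at +17.9 kcal/mol, and four in five of the corrections lie between +16.3 kcal/mol and +19.5 kcal/mol; this step lies inside that range. With the class known, add 17.9 kcal/mol to a further step's electronic reaction energy to get the one in free energy, with a margin of 1.6 kcal/mol, that range's farthest reach from its median; neither margin says how accurate a reaction energy is at this level: each measures the spread of the correction. On this step, by the count of molecules alone, -85.8 kcal/mol plus 18.1 kcal/mol gives -67.7 kcal/mol, 0.2 kcal/mol from the computed -67.9 kcal/mol: inside the count's margin of 2.0 kcal/mol. With the class's median, -85.8 kcal/mol plus 17.9 kcal/mol, the estimate for this step, -67.9 kcal/mol, meets the computed value to the tenth; on this step the class's rule is the closer of the two.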